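`CC1(C)OC(=O)[N:3]([C@@H:7]2[CH2:4][CH2:1][C@@H:5]([c:6]3cnc(N)c(C#N)c3)[CH2:2][CH2:8]2)[C@H]1c1ccccc1`

We start at the carbon ring C7-C8-C2-C5-C1-C4, the part that moves on this board:

`CC1(C)OC(=O)[N:3]([C@@H:7]2[CH2:4][CH2:1][C@@H:5]([c:6]3cnc(N)c(C#N)c3)[CH2:2][CH2:8]2)[C@H]1c1ccccc1`

No bond forms or breaks: this is a cyclohexane ring passing out of its chair. N3 belongs to a cyclic carbamate that also holds a pair of methyl groups on one carbon and a phenyl group on the next, and it hangs on C7. C6 belongs to a pyridine ring with amino and cyano groups on neighbouring carbons, and it hangs on C5, across the ring from C7. N3 on C7 is equatorial and C6 on C5 is equatorial in the starting chair. The source of both energies and geometries is OrbMol v2 (a neural network potential).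

The forecaster, given only the drawing and the motion, read the groups on C7 and C5 as the trans arrangement in its most comfortable chair. Neither group had a direct neighbour on the ring, so the forecaster took plain cyclohexane as the baseline for both the barrier and the end point. A twist-boat, it reasoned, could keep both groups pseudo-equatorial at the far ends of the flexible form, where they added little new strain, but this premise was mistaken: in a twist-boat this trans pair has either both groups isoclinal or one of them pseudo-axial. The carbamate on N3 pressed against the ring hydrogens on C8 and C4, and the forecaster judged that passage through the half-chair tightened those contacts a little, though rotation about N3-C7 relieved part of this. The flat pyridine on C5 could also rotate and seemed of minor effect, and the phenyl and pyridine rings lay too far apart across the ring to attract each other in the boat-like form. The forecaster therefore settled on a barrier slightly above the parent value and an end state near the parent value, perhaps a little higher.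

Now we walk the ring along the computed path. A chair lies at the start and a boat-like form at the end. We track C7, C8, C2, C5, C1 and C4 from start to end, with the carbamate and the pyridine riding along. Gas-phase electronic energy is meant, counted from the first minimum. Along this path we reach a saddle point 9.8 kcal/mol above the start. The path was followed from a single initial conformer. On the barrier the forecaster offered 10.8 kcal/mol, which is 1.0 kcal/mol too high. Next we write the end point on the board. The end lies 6.6 kcal/mol above the start. We also note a return barrier of 3.2 kcal/mol. The forecast of 5.8 kcal/mol for the end minus the start ended up 0.8 kcal/mol too low. Another line goes up for the shape of the ring. The total pucker of the ring reads 0.59 Å at the transition state, against 0.57 Å in the chair and 0.73 Å in the boat-like form. The potential approximates ωB97M-V/def2-TZVPD. We leave the board with the carbamate still on C7 and the pyridine still on C5. This is the first leg of a ring inversion; the way on to the other chair was not computed.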